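`O=[C:4]([CH:1]=[N+:2]=[N-:3])[CH2:8]Cc1ccc(C(F)(F)F)cc1`

A ketone carbonyl at C4 and a diazo group at C1 sit side by side in this step: `O=[C:4]([CH:1]=[N+:2]=[N-:3])[CH2:8]Cc1ccc(C(F)(F)F)cc1>>[N:3]#[N:2].O=[C:4]=[CH:1][CH2:8]Cc1ccc(C(F)(F)F)cc1`. As drawn, from left to right, this step is a Wolff rearrangement. The left side is one molecule, the diazo ketone `[N-:3]=[N+:2]=[CH:1][C:4](=O)[CH2:8]Cc1ccc(C(F)(F)F)cc1`. C4 is its carbonyl carbon, bonded to two carbons, C1 and C8, and the bond to each of them changes in this step. C1 carries one hydrogen and the diazo nitrogens, with N2 bonded to it and N3 at the end of the group; as drawn, N2 has a formal plus charge and N3 a formal minus charge. C8 is a methylene carbon, the start of a two-carbon chain that ends at a benzene ring with a trifluoromethyl group para to the chain. The right side is two molecules: the nitrogen molecule `[N:3]#[N:2]`, made of N2 and N3, and the ketene `O=[C:4]=[CH:1][CH2:8]Cc1ccc(C(F)(F)F)cc1`, which holds C4, C1 and C8. C1-N2 breaks, and that parts both nitrogens from the carbon skeleton. N2-N3 becomes a triple bond, and the formal charges of the left side are gone on the right. C8-C4 breaks and C8-C1 forms as a new bond, which places C1 between C4 and C8 and attaches the chain to the former diazo carbon. C4-C1 rises to a double bond, and C1 is now the only carbon bonded to C4. The two reaction energies told here are taken between the separate, relaxed molecules of the two sides, as the product side's energy less the reactant side's; in this class one molecule becomes two; the geometries, the harmonic frequencies and the energies all come from one level, B3LYP-D3(BJ)/def2-SVP in the gas phase; free energies are for ideal gases at 298.15 K, each species at 1 atm. The correction of this step is -12.8 kcal/mol: its reaction energy is -20.6 kcal/mol in electronic energy and -33.4 kcal/mol in free energy. The entropy term alone comes to -10.9 kcal/mol: two molecules move and turn freely where one did, and what was vibration is now free motion; the rest of the correction, -1.9 kcal/mol, is zero-point energy and thermal enthalpy. Whatever the class, over 8,144 computed steps in which one molecule becomes two, the largest with 24 non-hydrogen atoms, the corrections centre on a median of -15.1 kcal/mol, with four in five between -17.1 kcal/mol and -13.3 kcal/mol; for a step whose class is not counted, that gives: electronic reaction energy less 15.1 kcal/mol, margin 2.0 kcal/mol. That margin comes from the steps counted, most of which lose a small molecule, and does not hold for every class: many steps that split a molecule take off about 18 kcal/mol. Counting this class alone, 110 steps give a median correction of -12.7 kcal/mol, four in five between -13.3 kcal/mol and -12.1 kcal/mol; this step lies inside that range. The finer rule puts the reaction energy in free energy of a further step of the class at its electronic reaction energy less 12.7 kcal/mol, margin 0.6 kcal/mol, as far as that range reaches from the median; both margins are on the correction between the two kinds of energy, neither on the level's own error. This step by the coarser rule: -35.7 kcal/mol, against -33.4 kcal/mol from the calculation, a gap of 2.3 kcal/mol, outside that rule's margin of 2.0 kcal/mol. The class's rule on this step: -20.6 kcal/mol less 12.7 kcal/mol gives -33.3 kcal/mol, 0.1 kcal/mol from the computed -33.4 kcal/mol, inside the class's margin of 0.6 kcal/mol; of the two the class's rule lands nearer. For steps of this kind the more reliable ωB97M-V/def2-TZVP puts the electronic reaction energy about 11 kcal/mol lower than B3LYP-D3(BJ)/def2-SVP does, which would make it about -32 kcal/mol for this step.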